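`c1cc([C@@H:3]2[CH:9]=[CH:7][CH2:4][N:5]=[N:8]2)co1>>c1cc(/[CH:3]=[CH:9]\[CH:7]=[CH2:4])co1.[N:8]#[N:5]`

`C[C@H:3]1[CH:9]=[CH:7][CH2:4][N:5]=[N:8]1>>C/[CH:3]=[CH:9]\[CH:7]=[CH2:4].[N:5]#[N:8]`

Taken from left to right as drawn, each of the two reactions is a retro-Diels-Alder loss of dinitrogen from a 3,6-dihydropyridazine to a diene.

One change separates the two drawings: the group on C3 is 3-furyl in the 3-furyl member and methyl in the methyl member. Left-hand side of each reaction: a single molecule with a six-membered ring. The ring runs C3, C9, C7, C4, N5, N8 and back to C3, with C4 as a methylene carbon and with double bonds at N5-N8 and C9-C7. Right-hand side of each reaction: two molecules. One is dinitrogen, made of N5 and N8; the other is the diene, an open chain of C3, C9, C7 and C4. The bond changes are the same in both members, worth writing down just once. C3-N8 breaks and C4-N5 breaks, and the ring is gone. C3-C9 rises to a double bond, C7-C4 rises to a double bond, C9-C7 drops to a single bond, and N5-N8 is a triple bond on the right-hand side. Now the group. On the left-hand side it sits directly on C3, a ring carbon bonded to N8, so it is on an atom whose bonds change. On the right-hand side it sits on C3 again, now one end of the diene, with the methylene end C4 at the other.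

A difference of 1.0 kcal/mol or less is too close to call; above that, the lower reaction energy is the more negative or less positive one; at neither level is a structure relaxed again: reactants and products stand as optimised at B3LYP-D3(BJ)/def2-SVP; either member's reaction energy is a difference between the separate, relaxed molecules of the two sides: right-hand side less left-hand side; the four reaction energies are electronic energies, computed for the gas phase.

For the reaction energy at B3LYP-D3(BJ)/def2-SVP the calculation returns -36.5 kcal/mol for the 3-furyl member and -33.0 kcal/mol for the methyl member; the 3-furyl member's reaction energy is the lower of the two, by 3.5 kcal/mol.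

At ωB97M-V/def2-TZVP the reaction energy of the 3-furyl member is -39.5 kcal/mol and that of the methyl member -37.3 kcal/mol: a difference of 2.2 kcal/mol, and the 3-furyl member lies lower.

On paper, the methyl member's reaction forwards and the 3-furyl member's backwards add up to an exchange, whose energy is the methyl member's reaction energy less the 3-furyl member's.

From B3LYP-D3(BJ)/def2-SVP to ωB97M-V/def2-TZVP, -3.0 kcal/mol is the shift of the 3-furyl member's reaction energy and -4.3 kcal/mol that of the methyl member's; with its sign, the difference is +3.5 kcal/mol before and +2.2 kcal/mol after the change, 1.3 kcal/mol apart.

From 253 reactions of this class 315 pairs were formed and counted: signs aside, the median is 4.5 kcal/mol for a reaction energy's shift and 0.5 kcal/mol for a difference's change, and 1.2 kcal/mol bounds the change in eight pairs out of ten; 240 pairs can be ranked at B3LYP-D3(BJ)/def2-SVP, and at ωB97M-V/def2-TZVP the ranking is unchanged in 201, reversed in none and lost, as too close, in 39; this pair is one of the pairs counted for the class.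

For one more pair from the class, take the difference at ωB97M-V/def2-TZVP to be its value at B3LYP-D3(BJ)/def2-SVP: within 1.2 kcal/mol of that value eight times out of ten; of the 240 ranked pairs the ranking survives in 201; one reaction energy alone shifts by 4.5 kcal/mol in the median, at least double the 0.5 kcal/mol of a difference; agreement between the two settings is counted; the accuracy of either level is a separate matter.

This pair's own difference changes by 1.3 kcal/mol between the two settings, outside the rule's 1.2 kcal/mol; at B3LYP-D3(BJ)/def2-SVP as at ωB97M-V/def2-TZVP, the lower reaction energy belongs to the 3-furyl member.

How often such an estimate holds was counted on some computed cases of the class; for further cases it may hold less often.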